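Notes to self on the ring closure of `[CH2:8]=[C:9](C)[NH:2][N:4]=[O:5]` to `C[C-:9]1[CH2:8][O:5][N:4]=[NH+:2]1`. The forecaster pictured this at once as an electrocyclic closure along the chain C8, C9, N2, N4, O5. It reasoned that the alkene pair, the lone pair on N2 and the nitroso double bond make up a set of six electrons spread over five atoms. The whole reaction with labels, so I can find the atoms again: `C[C:9](=[CH2:8])[NH:2][N:4]=[O:5]>>C[C-:9]1[CH2:8][O:5][N:4]=[NH+:2]1`.

What the drawings alone say. C8 is the methylene end of the alkene and O5 is the nitroso oxygen. C8-O5 forms, and that closes a five-membered ring. In the product as drawn, C9 carries a formal negative charge and still bears the methyl group, while N2 keeps its hydrogen and carries a formal positive charge. The open-chain starting material has no formal charges at all.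

Now the chain of reasoning toward the guesses. The forecaster reasoned that the charge-separated product gets no help from the methyl group on C9. It thought that such a species without any medium around it should lie well above the neutral, conjugated open chain. From that climb the forecaster inferred that the transition state should look like the product, with the new carbon-oxygen contact already fairly short and the reshuffling of the double bonds far along. The forecaster argued that the nitroso oxygen would have to bend out of conjugation, and that C8 and C9 would have to pyramidalise, before any new bonding pays back. On the barrier, it reasoned that the charge separation being built should push the value beyond what neutral six-electron closures usually need. On the distance, the forecaster expected a contact tighter than that of a central electrocyclic transition state.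

On to the calculation, geometry first. The optimised saddle point has a C8-O5 distance of 1.81 Å at the transition state, against a C8-O5 distance of 1.44 Å at the product end of the path. For that distance, the blind forecast of 2.05 Å for C8-O5 at the transition state was 0.24 Å too long.

Next question: how far along are the bonds at that point? A convention to fix beforehand: charges are IAO charges and bond orders are Wiberg bond orders in the IAO basis, at B3LYP-D3(BJ)/def2-SVP. The saddle point shows C8-O5 with a bond order of 0.61 at the transition state and N4-O5 with a bond order of 1.29. On the carbon side of the ring it has C9-C8 with a bond order of 1.27 and N2-C9 with a bond order of 1.21. C8-O5 has covered 61% of the way to its product bond order. The charges at the two ends of the new bond are worth noting in pairs. C8 goes from a charge of -0.33 e on C8 at the reactant end of the path to a charge of -0.13 e on C8 at the transition state. O5 goes from a charge of -0.33 e on O5 at the reactant end of the path to a charge of -0.28 e on O5 at the transition state. As for the course of the path, the path runs in one stage. Where the saddle point sits along it: the blind forecast that the transition state would be late holds: the saddle point is late.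

Finally the energies, with the convention stated once: what follows is electronic energy at ωB97M-V/def2-TZVP on geometries from B3LYP-D3(BJ)/def2-SVP in the gas phase wherever nothing else is named, with each barrier counted from the minimum at the reactant end of the path. The ring closure comes with a 26.9 kcal/mol reaction energy in electronic energy between the minima at the two ends of the path at ωB97M-V/def2-TZVP//B3LYP-D3(BJ)/def2-SVP in the gas phase. Two other functionals on the same geometries, for my own reference. One gives a barrier in electronic energy above the minimum at the reactant end of the path at B3LYP-D3(BJ)/def2-SVP in the gas phase that comes to 41.5 kcal/mol. The other gives a barrier in electronic energy above the minimum at the reactant end of the path at M06-2X/def2-TZVP//B3LYP-D3(BJ)/def2-SVP in the gas phase that comes to 45.6 kcal/mol. The reference value for these notes is a barrier in electronic energy above the minimum at the reactant end of the path at ωB97M-V/def2-TZVP//B3LYP-D3(BJ)/def2-SVP in the gas phase that comes to 44.7 kcal/mol. The blind forecast of 32.0 kcal/mol for the barrier in electronic energy above the minimum at the reactant end of the path at ωB97M-V/def2-TZVP//B3LYP-D3(BJ)/def2-SVP in the gas phase was 12.7 kcal/mol too low.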